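Which bonds have to be made and broken, and between which labelled atoms, in the step `[N-:2]=[N+:4]=[O:5].c1cncc([C:8]#[CH:9])c1>>c1cncc(-[c:8]2[o:5][n:4][n:2][cH:9]2)c1`?

As drawn, from left to right, this step is a 1,3-dipolar cycloaddition of nitrous oxide to an alkyne.

O5-C8 and N2-C9 have to be made, and no bond has to be broken outright. Nitrous oxide is a chain of three atoms, N2, N4 and O5, drawn with double bonds N4-N2 and O5-N4; N2 carries the formal negative charge and N4 the formal positive one. The other molecule is a pyridine ring bearing a terminal alkyne on the ring carbon one atom removed from the ring nitrogen. In that alkyne, C8 is the carbon bonded to the pyridine ring and C9 carries the hydrogen. O5, the oxygen end of the chain, bonds to the ring-bearing C8, and N2, the nitrogen end, bonds to C9. The triple bond C8-C9 becomes a double bond, and O5-N4 drops to a single bond. The product is drawn with a five-membered ring of O5, N4, N2, C9 and C8, and no formal charge remains on N2 or N4.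

Every barrier here is an electronic energy at B3LYP-D3(BJ)/def2-SVP; a barrier is counted from the separated molecules; the geometries are those optimised in the gas phase, and a solvent model enters by single-point energies on them. From the gas phase to a conductor-like polarizable continuum model of acetonitrile this step's barrier goes from 23.1 kcal/mol to 24.9 kcal/mol: a change of +1.8 kcal/mol. Looking at all 119 counted steps of this class, the barrier shifts by a median of +1.8 kcal/mol, in eight of ten steps by +1.4 kcal/mol to +2.3 kcal/mol; this step, itself counted, lies within that span. With a further step of the class in view, the class's rule gives that step's barrier in the conductor-like model of acetonitrile as the one in the gas phase plus 1.8 kcal/mol, plus or minus 0.5 kcal/mol, the span's greatest distance from the median; the margin speaks of the shift alone and leaves open whether the continuum model is right. Put to this step, the rule gives 23.1 kcal/mol plus 1.8 kcal/mol, or 24.9 kcal/mol: to the tenth the barrier computed in the conductor-like model of acetonitrile; with nothing added the gap would be 1.8 kcal/mol.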